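How high is the barrier for this step? Turn to the drawing first.

`[Pd:4]<-1(<-[P:2](C(C)(C)C)(C)C(C)(C)C)([c:6]2cc(/C=N/c3sc(nn3)-c3ccc(Cl)cc3)c(OC)cc2)([Br:3])<-[CH2:5]=[CH:1]1C(=O)OC>>[Pd:4]<-1([C@@H:1]([CH2:5][c:6]21cc(c(cc2)OC)/C=N/c1nnc(s1)-c1ccc(Cl)cc1)C(=O)OC)(<-[P:2](C(C)(C)C)(C(C)(C)C)C)[Br:3]`

The change drawn is an insertion of an alkene into a bond between palladium and an aryl carbon. In the starting complex Pd4 bears di-tert-butylmethylphosphine and bromide. The source of both energies and geometries is a neural network potential, OrbMol v2. The aryl carbon C6 and the alkene carbons C1 and C5 are also attached to the metal, and C1 holds a methyl ester. The ring that contains C6 carries a methoxy group and an imine, and that imine leads on to a thiadiazole ring with a chlorophenyl group at its far end. Now read the changes around the metal. In the drawing C6-C5 forms while Pd4-C5 breaks and Pd4-C6 loosens. At the start C6 stands across Pd4 from Br3, at the end C1 from P2; forms with the ligands rearranged were not computed. At the start the alkene already lies near the plane of the other ligands, and the cost of turning it from an upright form is not counted. At the end C6 still fills a site on Pd4, and the drawing gives this looser hold as an arrow.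

The forecaster saw the structures, the type of step, the method and a remark on the start, but no number. The forecaster judged the neutral palladium complex already well arranged for insertion, needing only a modest rotation to bring the alkene into line with Pd4-C6. It reasoned that a neutral centre is less electrophilic than a cationic one and that the firmly held bromide would keep the barrier moderate rather than very small. The ester seemed a help, making the alkene a good acceptor and polarizing it, so that the aryl group would migrate to the unsubstituted C5 while the metal moved to C1, and the large phosphine was thought to crowd the start in a way that would ease as the aryl group left its site. The forecaster judged that the remote imine, thiadiazole and chloroaryl groups would have little effect, and that the methoxy group, mistakenly taken to be meta to C6 when it is in fact para, would have only a small electronic influence. It reasoned that a strong carbon-carbon sigma bond and a metal-alkyl bond would replace the metal-aryl bond and the alkene pi bond, and it expected this exchange, together with the contact kept between the metal and the aryl ring, to make the step clearly downhill. At the transition state the forecaster pictured a tight arrangement of Pd4, C6, C5 and C1, with Pd4-C6 stretched only a little, as the migrating aryl group stayed attached to the metal through this stage.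

Now for what the calculation found, starting with the new bond. C6-C5 goes from 2.70 Å through 1.98 Å at the top of the barrier to 1.52 Å. The guess of 2.05 Å for C6-C5 at the saddle came out 0.07 Å too long. Next comes the bond from the metal to the aryl carbon. Pd4-C6 is 2.02 Å in the starting form and 2.12 Å at the top of the barrier. For Pd4-C6 in the transition state the guess came to 2.09 Å, 0.03 Å too short. The alkene carbons tell the next part of the story. Pd4-C5 is 2.42 Å in the starting form, 2.36 Å at the top of the barrier and 2.71 Å in the final form. In the starting form C1-C5 is 1.35 Å, at the top of the barrier 1.42 Å, in the final form 1.52 Å. Pd4-C1 is 2.13 Å at the top of the barrier and 2.05 Å in the final form. The spectator ligands complete the picture. In the starting form Pd4-P2 is 2.31 Å, at the top of the barrier 2.36 Å, in the final form 2.46 Å. Pd4-Br3 passes from 2.54 Å in the starting form to 2.47 Å at the top of the barrier and to 2.44 Å in the final form. The angle P2-Pd4-Br3 reads 93° at the top of the barrier, against 94° in the starting form and 95° in the final form.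

That leaves the energies. OrbMol v2 imitates ωB97M-V/def2-TZVPD, and a small network taught at this level on similar steps corrected its electronic energies. Here is the answer to the opening question. Gas-phase electronic energy is meant, measured from the first minimum. The step demands a climb of 11.4 kcal/mol to the saddle point. A single initial conformer lies behind the barrier. On the barrier the forecaster named 14.0 kcal/mol, which is 2.6 kcal/mol too high. The step ends 9.1 kcal/mol below its start. On end minus start the forecaster named -13.0 kcal/mol, which is 3.9 kcal/mol too low.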